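`CCC[C@H:10]1[CH2:8][C@H:2]2[CH:4]=[CH:3][C@@H:1]1[CH:11]=[CH:7]2`

Read as drawn, the reactant is a bicyclooctadiene in which two bridgehead carbons, C1 and C2, each carrying one hydrogen, are joined by three two-carbon bridges. Two of these bridges, one through C3 and C4 and one through C7 and C11, carry a double bond. The third bridge is saturated: C8, next to C2, is a plain methylene, while C10, next to C1, bears one hydrogen and the propyl group. That propyl group is the only substituent on the ring system, and it is attached directly to a reacting atom. The reaction as drawn is `CCC[C@H:10]1[CH2:8][C@H:2]2[CH:4]=[CH:3][C@@H:1]1[CH:11]=[CH:7]2>>CCC[CH:10]=[CH2:8].[cH:2]1[cH:4][cH:3][cH:1][cH:11][cH:7]1`.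

As drawn, from left to right, this step is a retro-Diels-Alder loss of an alkene from a bicyclooctadiene to an arene.

C1-C10 and C2-C8 break, and C10-C8 rises to a double bond. The two bridgeheads and the four carbons of the unsaturated bridges, six carbons in all, make up the benzene ring, and the propyl group leaves on the new alkene.

The forecaster reasoned that formation of the arene should drive the step. It judged that two carbon-carbon single bonds would be traded for one new pi bond and the arene, and that this should be roughly an even trade. The forecaster also thought that the propyl group would stabilize the alkene slightly. The reaction energy was therefore expected to lie on the downhill side. The forecaster expected the arene building up along the path to ease the climb, while the stretching of two strong single bonds should still have to be paid for.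

The question now is how high the saddle point stands. Barriers are counted from the reactant at its lowest located minimum; unless something else is named they are given in electronic energy, in the gas phase, at ωB97M-V/def2-TZVP//B3LYP-D3(BJ)/def2-SVP. The calculation arrives at a 35.1 kcal/mol barrier in electronic energy above the reactant at its lowest located minimum at ωB97M-V/def2-TZVP//B3LYP-D3(BJ)/def2-SVP in the gas phase. On the climb, the blind forecast of 36.0 kcal/mol for the barrier in electronic energy above the reactant at its lowest located minimum at ωB97M-V/def2-TZVP//B3LYP-D3(BJ)/def2-SVP in the gas phase came out 0.9 kcal/mol too high, which counts as a hit.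

The next question is where the count begins. The reactant side holds one molecule. A further starting point is the end of the path itself, with a 35.1 kcal/mol barrier in electronic energy above the minimum at the reactant end of the path at ωB97M-V/def2-TZVP//B3LYP-D3(BJ)/def2-SVP in the gas phase.

The level of theory is the next thing to vary. Side by side, keeping the structures of the saddle point and of the minima on both sides as B3LYP-D3(BJ)/def2-SVP gave them, the barrier in electronic energy above the reactant at its lowest located minimum in the gas phase is 28.2 kcal/mol at B3LYP-D3(BJ)/def2-SVP, 28.7 kcal/mol at B3LYP/6-31G(d), 32.3 kcal/mol at M06-2X/6-311+G(d,p), 33.9 kcal/mol at M06-2X/6-31G(d) and 35.1 kcal/mol at ωB97M-V/def2-TZVP. Measured against the level that supplied the geometries, in electronic energy in the gas phase, the change from B3LYP-D3(BJ)/def2-SVP to B3LYP/6-31G(d)//B3LYP-D3(BJ)/def2-SVP moves the barrier, counted from the reactant at its lowest located minimum, by 0.5 kcal/mol, which counts as about the same. The reference stays put for the next comparison, where in electronic energy in the gas phase, the change from B3LYP-D3(BJ)/def2-SVP to M06-2X/6-31G(d)//B3LYP-D3(BJ)/def2-SVP raises the barrier, counted from the reactant at its lowest located minimum, by 5.8 kcal/mol. With that reference kept once more, in electronic energy in the gas phase, the change from B3LYP-D3(BJ)/def2-SVP to M06-2X/6-311+G(d,p)//B3LYP-D3(BJ)/def2-SVP raises the barrier, counted from the reactant at its lowest located minimum, by 4.1 kcal/mol.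

Where the step leads is the last question. The path ends on a -4.0 kcal/mol reaction energy in electronic energy between the minima at the two ends of the path at ωB97M-V/def2-TZVP//B3LYP-D3(BJ)/def2-SVP in the gas phase. The geometry's own level has a -9.3 kcal/mol reaction energy in electronic energy between the minima at the two ends of the path at B3LYP-D3(BJ)/def2-SVP in the gas phase. The two products, taken apart, give a -1.6 kcal/mol reaction energy in electronic energy between the separate, relaxed molecules of the two sides at ωB97M-V/def2-TZVP//B3LYP-D3(BJ)/def2-SVP in the gas phase. The blind forecast of -4.0 kcal/mol for the reaction energy in electronic energy between the separate, relaxed molecules of the two sides at ωB97M-V/def2-TZVP//B3LYP-D3(BJ)/def2-SVP in the gas phase came out 2.4 kcal/mol too low.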